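How high is the barrier for this ring closure, and how much does the number depend on the level of theory?

Two new bonds have to form in `Cl[C:8]([CH:7]=[CH2:3])=[CH2:1].C[CH:9]=[S:6]>>C[C@@H:9]1[CH2:1][C:8](Cl)=[CH:7][CH2:3][S:6]1`: C1-C9 and C3-S6. Look at what the drawing does to the bonds around them. C9-S6 drops to a single bond. C1-C8 drops to a single bond, C7-C3 drops to a single bond, and C8-C7 rises to a double bond. The chlorine stays on C8 and the methyl group stays on C9. In the drawn product, S6, C9, C1, C8, C7 and C3 make up a ring of six atoms.

The step drawn here, read from left to right, is a hetero-Diels-Alder reaction of a diene with a thiocarbonyl compound.

At the saddle point the reacting atoms form a ring of six atoms, and the shape of this transition state is exo. Now we can put the open questions. How high does that saddle point stand above the two reactants? Which number does each level assign to it, and how far apart do those numbers lie? The reaction energy is a further question: what does each level give for it?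

Here the level is B3LYP-D3(BJ)/def2-SVP in the gas phase, energies are told in electronic energy and a barrier is measured from the separated molecules, save where something else is named. The saddle point and the minima on both sides were optimised at B3LYP-D3(BJ)/def2-SVP, and every other level is a single point on those geometries.

For the saddle point, the calculation gives a 4.9 kcal/mol barrier at B3LYP-D3(BJ)/def2-SVP in the gas phase, in electronic energy, above the separated molecules. Keeping the same structures, the first single point comes to a 4.4 kcal/mol barrier at B3LYP-D3(BJ)/6-31G(d)//B3LYP-D3(BJ)/def2-SVP in the gas phase, in electronic energy, above the separated molecules. The second single point, on those structures again, comes to a 12.0 kcal/mol barrier at ωB97X-D/def2-TZVP//B3LYP-D3(BJ)/def2-SVP in the gas phase, in electronic energy, above the separated molecules.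

Now the reaction energies, from the two reactants to the ring. The level of the optimisation yields a -42.4 kcal/mol reaction energy at B3LYP-D3(BJ)/def2-SVP in the gas phase, in electronic energy, between the separate, relaxed molecules of the two sides. The first single point yields a -42.8 kcal/mol reaction energy at B3LYP-D3(BJ)/6-31G(d)//B3LYP-D3(BJ)/def2-SVP in the gas phase, in electronic energy, between the separate, relaxed molecules of the two sides. The second single point yields a -43.9 kcal/mol reaction energy at ωB97X-D/def2-TZVP//B3LYP-D3(BJ)/def2-SVP in the gas phase, in electronic energy, between the separate, relaxed molecules of the two sides.

How far does each single point lie from the barrier at the geometry's own level? Take the first one. From B3LYP-D3(BJ)/def2-SVP to B3LYP-D3(BJ)/6-31G(d)//B3LYP-D3(BJ)/def2-SVP the barrier, counted from the separated molecules, moves by 0.5 kcal/mol: the two values count as about the same; both barriers are in electronic energy in the gas phase. Now the second one. From B3LYP-D3(BJ)/def2-SVP to ωB97X-D/def2-TZVP//B3LYP-D3(BJ)/def2-SVP the barrier, counted from the separated molecules, rises by 7.1 kcal/mol; both barriers are in electronic energy in the gas phase.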